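`C/[N:2]=[CH:6]/[CH:1]=[C:3](/c1c(F)c(F)c(F)c(F)c1F)[O:8][C:5](C)=O>>C[N:2](/[CH:6]=[CH:1]\[C:3](c1c(F)c(F)c(F)c(F)c1F)=[O:8])[C:5](C)=O`

`C/[N:2]=[CH:6]/[CH:1]=[C:3](/c1cc(F)cc(F)c1)[O:8][C:5](C)=O>>C[N:2](/[CH:6]=[CH:1]\[C:3](c1cc(F)cc(F)c1)=[O:8])[C:5](C)=O`

The two reactions shown share their class: either one, taken from left to right as drawn, is a 1,5-shift of an acyl group from oxygen to nitrogen.

One group separates the two reactions: the ring on C3. The pentafluorophenyl member bears fluorine at all five open ring positions, whereas the 3,5-difluorophenyl member bears fluorine at two of them, both meta to C3, and hydrogen at the other three. On the left-hand side of each reaction stands an open chain. N2 carries a methyl group and is double-bonded to C6, C6 is joined to C1, and C1 is double-bonded to C3. C3 carries the ring and O8, and O8 is bonded to C5, the carbonyl carbon of an acetyl group. On the right-hand side, N2 carries the acetyl group through C5, and C3 is a ketone carbon between the ring and C1. The right-hand side has the N2-C5 bond, which the left-hand side lacks, and the O8-C5 bond is gone. In the drawing, N2-C6 drops to a single bond, C6-C1 rises to a double bond, C1-C3 drops to a single bond, and C3-O8 rises to a double bond. On both sides the changed ring sits on C3, an atom whose bonds to C1 and O8 change. C3 is next to O8, an end of the lost bond, while N2 and C5 stand further off.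

The structures of reactants and products were optimised once, at B3LYP-D3(BJ)/def2-SVP, and their harmonic frequencies come from that level too; a reaction energy is, for both members, the difference between the reactant and the product, each at its lowest located minimum, left-hand side subtracted from right-hand side; neither the level nor the medium changes: each number is a reaction energy at B3LYP-D3(BJ)/def2-SVP in the gas phase; which member has the lower, that is the more negative, reaction energy is said only for differences above 1.0 kcal/mol; the conditions behind a free energy are an ideal gas at 1 atm for each molecule, and 298.15 K.

For the reaction energy in electronic energy the calculation returns -9.9 kcal/mol for the pentafluorophenyl member and -12.4 kcal/mol for the 3,5-difluorophenyl member: the 3,5-difluorophenyl member is lower in reaction energy by 2.5 kcal/mol.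

In free energy the pentafluorophenyl member shows a reaction energy of -8.5 kcal/mol, the 3,5-difluorophenyl member one of -9.9 kcal/mol, so that the 3,5-difluorophenyl member lies 1.4 kcal/mol lower.

On paper, the 3,5-difluorophenyl member's reaction forwards and the pentafluorophenyl member's backwards add up to an exchange, whose energy is the 3,5-difluorophenyl member's reaction energy less the pentafluorophenyl member's.

From electronic energy to free energy, +1.4 kcal/mol is the shift of the pentafluorophenyl member's reaction energy and +2.5 kcal/mol that of the 3,5-difluorophenyl member's; the difference reads -2.5 kcal/mol in electronic energy and -1.4 kcal/mol in free energy and so changes by 1.1 kcal/mol.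

For 168 pairs from 147 reactions of the class, a reaction energy shifts by 1.5 kcal/mol in the median, a difference by 0.6 kcal/mol (sizes only); eight in ten differences change by 1.1 kcal/mol at most; for the 107 pairs that can be ranked in electronic energy, the ranking in free energy is the same in 98, reversed in none and too close to call in 9; this pair was itself counted.

If the pair is a new one of this class, no correction is applied: the difference in electronic energy is taken over in free energy, and eight times out of ten that misses by 1.1 kcal/mol or less; the lower member stays the lower in 98 of 107 pairs that can be ranked; for a single reaction energy the median shift is 1.5 kcal/mol, two times the difference's 0.6 kcal/mol or more; whether the harmonic treatment is right in itself, these counts do not say.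

Held against that rule, this pair's difference changes by 1.1 kcal/mol, within the rule's 1.1 kcal/mol; the 3,5-difluorophenyl member stays the lower member, in electronic energy and in free energy.

How often such an estimate holds was counted on some computed cases of the class; for further cases it may hold less often.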